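The forecaster saw the structures, the bonds that change, the level and the medium. It saw no number of the calculation. I begin with the step as drawn: `COc1ccccc1N1CCN(Cn2c(=O)oc3ccc[n:1]c32)CC1.C=C[CH2:5][Br:9]>>C=C[CH2:5][n+:1]1cccc2oc(=O)n(CN3CCN(c4ccccc4OC)CC3)c21.[Br-:9]`.

As drawn, the step is an SN2 attack on an alkyl halide by the ring nitrogen of a pyridine-type heteroarene.

I read the left side. The substrate is the large molecule, and N1 is the nitrogen of its pyridine-type ring. That ring is fused to a five-membered ring bearing a carbonyl group. A methylene links the five-membered ring to a piperazine, and the piperazine bears a methoxyphenyl group. The allyl bromide carries Br9 on C5, and C5 sits next to the vinyl group. On the right, C5 is bonded to N1, N1 carries a positive charge, and Br9 stands alone as bromide. So N1-C5 forms and C5-Br9 breaks. Two bonds change, no more.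

Now the forecaster's reasoning. The forecaster reasoned that the carbonyl and the ring oxygen would make N1 a less willing nucleophile. It expected the vinyl group to lower the barrier at C5. It reasoned that separating the charges would have to be paid for by advanced bond making. The forecaster pictured a rather late transition state, with N1-C5 fairly short and C5-Br9 stretched well beyond its normal length. It assumed that bringing the two molecules together would add a free-energy cost on top of the electronic barrier.

I turn to the calculation. Gas-phase free energy (298 K, 1 atm, low modes after Grimme) is meant, and barriers count from the separated molecules, unless said otherwise. OrbMol v2, a neural network potential, gave the geometries and energies.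

How high is the step? The calculation finds a 41.6 kcal/mol barrier. The blind forecast of 31.0 kcal/mol for the barrier proved 10.6 kcal/mol too low. Only one starting conformer was followed.

How far have the bonds changed? Bond orders (Wiberg) and charges are from GFN2-xTB. The transition state shows N1-C5 with a bond order of 0.37 at the transition state and C5-Br9 with a bond order of 0.44.

Next, the two partners. The substrate has given up charge at the transition state, and the allyl bromide has taken up charge at the transition state.

Now the distances. As anchors I take C5-Br9 at 1.96 Å at the reactant end of the path and N1-C5 at 1.49 Å at the product end of the path. The saddle point has C5-Br9 at 2.59 Å at the transition state. The forecast of 2.45 Å for C5-Br9 proved 0.14 Å too short. For the forming bond I read N1-C5 at 1.92 Å at the transition state. The forecast of 2.05 Å for N1-C5 proved 0.13 Å too long. The potential was trained to reproduce ωB97M-V/def2-TZVPD results.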